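I have two molecules, `[CH2:3]=[O+:7][O-:2]` and `Brc1ccc([CH:6]=[CH2:9])cc1`, and every path starts from this pair. In the three-atom unit, C3 is a methylene carbon double-bonded to O7, and O7 carries O2. In the other molecule, C6 bears the aryl ring, and C9 is the bare methylene end.

The fork is which end meets which. One connection is drawn as `[CH2:3]=[O+:7][O-:2].Brc1ccc([CH:6]=[CH2:9])cc1>>Brc1ccc([C@H:6]2[CH2:3][O:7][O:2][CH2:9]2)cc1`. Here C3-C6 forms and O2-C9 forms. The substituted carbon ends up bonded to carbon.

The other connection is drawn as `[CH2:3]=[O+:7][O-:2].Brc1ccc([CH:6]=[CH2:9])cc1>>Brc1ccc([C@@H:6]2[O:2][O:7][CH2:3][CH2:9]2)cc1`. Here C3-C9 forms and O2-C6 forms. The substituted carbon ends up bonded to oxygen.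

On both, C3-O7 drops to a single bond and the carbon-carbon double bond drops to a single bond. Each drawn product is a ring of five atoms holding two adjacent oxygens.

Each connection comes in two shapes, exo and endo. The bonds stay the same within such a pair, and the name differs. That gives me four paths to follow.

My questions are plain. How far have the new bonds come at each transition state? What barrier does each path have? Can one path be singled out?

I fix my terms for the bonds: the charges are IAO charges and the bond orders are of Wiberg's kind, in the IAO basis, at B3LYP-D3(BJ)/def2-SVP.

I start with the exo substituted carbon at carbon path. C3-C6 stands at 20% of its change in bond order at the transition state of the exo substituted carbon at carbon path, and O2-C9 stands at 22% of its change in bond order.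

Now I need an energy. Energies are given in electronic energy at ωB97M-V/def2-TZVP//B3LYP-D3(BJ)/def2-SVP in the gas phase, unless something else is named, and a barrier is counted from the separated molecules. For this path the calculation has a barrier on the exo substituted carbon at carbon path of -3.8 kcal/mol in electronic energy above the separated molecules at ωB97M-V/def2-TZVP//B3LYP-D3(BJ)/def2-SVP in the gas phase.

I move to the exo substituted carbon at oxygen path. C3-C9 stands at 18% of its change in bond order at the transition state of the exo substituted carbon at oxygen path, and O2-C6 stands at 12% of its change in bond order. Its computed energy is a barrier on the exo substituted carbon at oxygen path of -4.9 kcal/mol in electronic energy above the separated molecules at ωB97M-V/def2-TZVP//B3LYP-D3(BJ)/def2-SVP in the gas phase.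

Then the endo substituted carbon at oxygen path. C3-C9 stands at 18% of its change in bond order at the transition state of the endo substituted carbon at oxygen path, and O2-C6 stands at 12% of its change in bond order. I note a barrier on the endo substituted carbon at oxygen path of -3.8 kcal/mol in electronic energy above the separated molecules at ωB97M-V/def2-TZVP//B3LYP-D3(BJ)/def2-SVP in the gas phase.

One path remains, the endo substituted carbon at carbon path. C3-C6 stands at 19% of its change in bond order at the transition state of the endo substituted carbon at carbon path, and O2-C9 stands at 20% of its change in bond order. I write down a barrier on the endo substituted carbon at carbon path of -4.1 kcal/mol in electronic energy above the separated molecules at ωB97M-V/def2-TZVP//B3LYP-D3(BJ)/def2-SVP in the gas phase.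

All four are on the page. The series spans a range of 1.1 kcal/mol between the lowest and the highest value of the barrier in electronic energy above the separated molecules at ωB97M-V/def2-TZVP//B3LYP-D3(BJ)/def2-SVP in the gas phase in the series.

Can I single one out? The exo substituted carbon at oxygen path and the endo substituted carbon at carbon path lie too close to name a winner. In numbers, the barrier in electronic energy above the separated molecules at ωB97M-V/def2-TZVP//B3LYP-D3(BJ)/def2-SVP in the gas phase of the exo substituted carbon at oxygen path and that of the endo substituted carbon at carbon path lie 0.8 kcal/mol apart, which counts as about the same.

Next I set exo beside endo, one connection at a time. The barrier in electronic energy above the separated molecules at ωB97M-V/def2-TZVP//B3LYP-D3(BJ)/def2-SVP in the gas phase on the exo substituted carbon at carbon path, -3.8 kcal/mol, and that on the endo substituted carbon at carbon path, -4.1 kcal/mol, are about the same. The barrier in electronic energy above the separated molecules at ωB97M-V/def2-TZVP//B3LYP-D3(BJ)/def2-SVP in the gas phase on the endo substituted carbon at oxygen path, -3.8 kcal/mol, is higher than that on the exo substituted carbon at oxygen path, -4.9 kcal/mol.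

Now I hold the endo shape and switch the connection. The barrier in electronic energy above the separated molecules at ωB97M-V/def2-TZVP//B3LYP-D3(BJ)/def2-SVP in the gas phase on the endo substituted carbon at carbon path, -4.1 kcal/mol, and that on the endo substituted carbon at oxygen path, -3.8 kcal/mol, are about the same.

What about the products? In rising order of the reaction energy in electronic energy between the separate, relaxed molecules of the two sides at ωB97M-V/def2-TZVP//B3LYP-D3(BJ)/def2-SVP in the gas phase: the endo substituted carbon at oxygen path, -70.1 kcal/mol, and the exo substituted carbon at oxygen path, -70.1 kcal/mol, about the same; the endo substituted carbon at carbon path, -68.9 kcal/mol, and the exo substituted carbon at carbon path, -68.9 kcal/mol, about the same.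

I return to the two new bonds on the paths that join carbon to carbon. Do they keep pace? At the transition state of the exo substituted carbon at carbon path, O2-C9 and C3-C6 are about equally far along. O2-C9 and C3-C6 are about equally far along at the transition state of the endo substituted carbon at carbon path.

Now the alkene carbons, one exo path beside the other. The calculation places -0.20 e on C9 at the transition state of the exo substituted carbon at carbon path and -0.18 e on C6. For the other connection I read -0.31 e on C9 at the transition state of the exo substituted carbon at oxygen path and -0.08 e on C6.

One question is left: where on the path do these saddle points stand? The transition state is early in all four paths.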